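`CO[c:4]1[cH:1][cH:3]c(=O)o[cH:9]1.C[C:8]#[C:6]C`

A methoxy group on C4, a hydrogen on each of C1, C3 and C9, and a ring carbonyl carbon next to C3 can be read off the pyrone in `CO[c:4]1[cH:1][cH:3]c(=O)o[cH:9]1.C[C:8]#[C:6]C>>CO[C:4]1=[CH:1][C@@H:3]2C(=O)O[C@H:9]1[C:6](C)=[C:8]2C`. As drawn, from left to right, this step is a Diels-Alder reaction of a 2-pyrone with an alkyne. The pyrone `CO[c:4]1[cH:1][cH:3]c(=O)o[cH:9]1` is a six-membered ring of five carbons and one oxygen. Its ring oxygen is bonded to C9 and to the carbonyl carbon, and this cyclic ester link joins the two ends of the diene, C3 and C9. Between those ends lie the ring double bonds C3-C1 and C4-C9, joined by the single bond C1-C4. The methoxy group stands on C4, an inner carbon of the diene that is bonded directly to the end C9. C1, the other inner carbon, bears only hydrogen. The alkyne `C[C:8]#[C:6]C` carries one methyl group on each of C8 and C6 and has no hydrogen on either carbon. Two bonds form: C3-C8 at the diene end next to the carbonyl carbon, and C9-C6 at the diene end next to the ring oxygen. C3-C1 drops to a single bond, C4-C9 drops to a single bond, and C1-C4 rises to a double bond. C8-C6, a triple bond in the alkyne, is left as a double bond. The product `CO[C:4]1=[CH:1][C@@H:3]2C(=O)O[C@H:9]1[C:6](C)=[C:8]2C` is a bicycle with C3 and C9 as its bridgeheads, each still bearing its hydrogen. Its new six-membered carbon ring holds C3, C1, C4, C9, C6 and C8, and the cyclic ester link spans that ring as a two-atom bridge. Electronic energies in the gas phase, barriers from the separated molecules; both levels on geometries from B3LYP-D3(BJ)/def2-SVP. Between B3LYP/def2-SVP and B3LYP-D3(BJ)/def2-SVP this step's barrier moves by -9.9 kcal/mol: from 29.1 kcal/mol to 19.2 kcal/mol. The 163 steps of its class computed alike show -9.9 kcal/mol in the median for that change, eight of ten between -11.0 kcal/mol and -8.7 kcal/mol: this step lies inside that span. In eight of ten or more of these steps the class's median, added to the barrier at B3LYP/def2-SVP, gave the barrier at B3LYP-D3(BJ)/def2-SVP to within 1.2 kcal/mol: on a next step of the class computed alike allow for that much. On this step itself 29.1 kcal/mol with the median added gives 19.2 kcal/mol, 0.0 kcal/mol from the 19.2 kcal/mol at B3LYP-D3(BJ)/def2-SVP: within that allowance; taken as it is, the barrier at B3LYP/def2-SVP misses that at B3LYP-D3(BJ)/def2-SVP by 9.9 kcal/mol; this step is one of the 163 steps counted.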